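`Cl[C:4][F:8].CC(C)C[SiH:5](C)C`

At the reactant end of the path, C4 of `Cl[C:4][F:8]` carries a chlorine atom and F8 and is bonded to nothing else. The other molecule is `CC(C)C[SiH:5](C)C`, where Si5 has four bonds: to H5, to two methyl groups and to an isobutyl group. Neither molecule bears a formal charge. The step as drawn is `Cl[C:4][F:8].CC(C)C[SiH:5](C)C>>CC(C)C[Si:5](C)(C)[C@@H:4](Cl)[F:8]`. As drawn, from left to right, this step is an insertion of a singlet carbene into the Si-H bond of a hydrosilane.

Reading the drawing, two new bonds form at C4, namely C4-Si5 and C4-H5, and Si5-H5 breaks. H5 therefore goes from silicon to carbon. In `CC(C)C[Si:5](C)(C)[C@@H:4](Cl)[F:8]`, C4 bears chlorine, F8, the former H5 and Si5, four different substituents, and it is drawn as a stereocentre. Si5 again has four bonds, and the three carbon groups on it remain as drawn. The isobutyl group branches at its second carbon, and none of its bonds stands among those that form or break.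

Two conventions apply to everything that comes next. What follows is electronic energy at B3LYP-D3(BJ)/def2-SVP in the gas phase, with each barrier counted from the complex of the two partners, wherever nothing else is named. Charges are IAO charges and bond orders are Wiberg bond orders in the IAO basis.

The atoms to look at are C4, Si5 and H5. How far does C4 stand from Si5 and from H5, and what bond order joins Si5 and H5? At 2% of the stretch of the path in which the bonds change, the electronic energy at B3LYP-D3(BJ)/def2-SVP in the gas phase is 1.0 kcal/mol above the complex of the two partners, with C4-Si5 at 3.11 Å (bond order 0.05), C4-H5 at 2.18 Å (0.07), Si5-H5 at 1.50 Å (0.84).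

The path runs in one stage. Where on this path does the transition state lie? The transition state lies at 63% of the stretch of the path in which the bonds change.

The same three atoms, C4, Si5 and H5, come up again at this saddle point. What lengths and bond orders do C4-Si5, C4-H5 and Si5-H5 have there? At 63% of the stretch of the path in which the bonds change, the electronic energy at B3LYP-D3(BJ)/def2-SVP in the gas phase is 5.4 kcal/mol above the complex of the two partners, with C4-Si5 at 2.40 Å (bond order 0.28), C4-H5 at 1.60 Å (0.38), Si5-H5 at 1.55 Å (0.55).

The height of this saddle point needs its own statement at both levels of the calculation. How high is the climb? It comes out as a barrier of 5.4 kcal/mol at B3LYP-D3(BJ)/def2-SVP in the gas phase, in electronic energy, above the complex of the two partners. Beside it stands a barrier of 6.0 kcal/mol at ωB97M-V/def2-TZVP//B3LYP-D3(BJ)/def2-SVP in the gas phase, in electronic energy, above the complex of the two partners.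

Is the transition state early or late, judged by the three bonds that form and break? Early or late is judged here by the bond orders: on average the three forming and breaking bonds have come 37% of their way at the transition state (early under 40%, late over 60%), which makes it early; the place on the way, in per cent of the stretch, is a second measure.

The bonds to read once more are those around H5 and the new link between C4 and Si5. What do C4-Si5, C4-H5 and Si5-H5 show beyond the transition state? At 98% of the stretch of the path in which the bonds change, the electronic energy at B3LYP-D3(BJ)/def2-SVP in the gas phase is 28.0 kcal/mol below the complex of the two partners, with C4-Si5 at 2.05 Å (bond order 0.73), C4-H5 at 1.12 Å (0.91), Si5-H5 at 2.13 Å (0.04).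

At 98% of that stretch the path is not yet at its end: the energy there lies 41.2 kcal/mol above the minimum at the product end of the path. The calculation gives a -69.2 kcal/mol reaction energy at B3LYP-D3(BJ)/def2-SVP in the gas phase, in electronic energy, between the minima at the two ends of the path.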